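Start with what sits at the reacting atoms in the drawing: `CC(=O)[N-:7][N+:2](C)=[CH2:4].COC[CH:8]=[CH2:6]>>COC[C@H:8]1[CH2:4][N:2](C)[N:7](C(C)=O)[CH2:6]1`. The step drawn here, read from left to right, is a 1,3-dipolar cycloaddition of an azomethine imine to an alkene.

In the dipole, C4 is a methylene end, double-bonded to N2. N2 carries a methyl group and the formal positive charge, and it is joined to N7. N7 carries the formal negative charge and an acetyl group, attached through the carbonyl carbon. In the alkene, C6 is the terminal methylene, and C8 bears one hydrogen and the methoxymethyl group. Two bonds form: C4-C8 joins the methylene end of the dipole to the substituted alkene carbon, and N7-C6 joins the acetyl-bearing nitrogen to the terminal alkene carbon. C4-N2 drops to a single bond, and so does C8-C6. The saddle point has the exo shape, with methoxymethyl as the reference group. The product has a new, neutral five-membered ring of C4, N2, N7, C6 and C8, in which C8 is a stereocentre bearing the methoxymethyl group.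

In this class two molecules meet at the saddle point; level, geometries and harmonic frequencies: B3LYP-D3(BJ)/def2-SVP, gas phase; both barriers count from the separated molecules. To the electronic barrier is added the change in zero-point energy, the energy that a molecule's vibrations keep even at absolute zero. In electronic energy the barrier is 6.3 kcal/mol, with zero-point energy 7.8 kcal/mol: this step's correction comes to +1.5 kcal/mol. Counted over 101 of the class's steps, the correction has a median of +1.5 kcal/mol; the middle four fifths reach from +1.2 kcal/mol to +1.7 kcal/mol; the step told here lies inside that range. For a further step of the class: its electronic barrier plus 1.5 kcal/mol, margin 0.3 kcal/mol: enough in at least four of five counted steps. Applied here the rule yields 7.8 kcal/mol, the calculation 7.8 kcal/mol; that leaves 0.0 kcal/mol, which is inside the margin.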